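On seeing `N#CC[N:2]=[N+:6]=[N-:4].CCO[CH:3]=[C:8](C)C>>CCO[C@@H:3]1[N:2](CC#N)[N:6]=[N:4][C:8]1(C)C` the forecaster reasoned that the alkene should be rich in electrons at C8. The step drawn here, read from left to right, is a 1,3-dipolar cycloaddition of an azide to an alkene. Partner A is `N#CC[N:2]=[N+:6]=[N-:4]`, which bears N2, N4 and N6, and partner B is `CCO[CH:3]=[C:8](C)C`, which bears C3 and C8. C3 carries the ethoxy group and C8 carries two methyl groups. N2 carries the cyanomethyl group, N4 is the terminal nitrogen, and N6 stands between them. Two bonds form, N2-C3 and N4-C8, and the product holds a ring of five atoms.

The forecaster expected the filled orbital of partner B to be largest at C8 and the empty orbital of partner A to be largest at N4. From this it reasoned that N4-C8 should be the shorter of the two forming bonds at the transition state. The forecaster judged that the two methyl groups on C8 should keep that difference in length small. The forecaster pictured a central transition state with both forming bonds still long. For the barrier, the forecaster thought that the cyanomethyl group should lower the empty orbital of the azide and improve its match with partner B. The forecaster argued that the methyl groups on C8 should raise the barrier again. It reasoned that the loss of conjugation in both partners should add to the cost of bringing the two molecules together.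

Now the computed structure. The saddle point has N2-C3 measuring 2.36 Å at the transition state. The forecast of 2.30 Å for N2-C3 came out 0.06 Å too short, which counts as a hit. The same optimised structure has N4-C8 measuring 1.99 Å. The forecast of 2.20 Å for N4-C8 came out 0.21 Å too long. The difference in length between the two forming bonds is larger than the forecaster expected. For comparison, the path ends with N2-C3 measuring 1.46 Å at the product end of the path and N4-C8 measuring 1.49 Å.

The next question is how far the bonds have come. Bond orders are Wiberg bond orders in the IAO basis and charges are IAO charges, at B3LYP-D3(BJ)/def2-SVP. The calculation finds an N2-C3 bond order of 0.21 at the transition state and an N4-C8 bond order of 0.43. The bonds already present in the partners show an N2-N6 bond order of 1.38, a C3-C8 bond order of 1.37 and an N6-N4 bond order of 1.98. N2-C3 stands at 22% of its change in bond order, and N4-C8 stands at 45% of its change in bond order. On average the two forming bonds stand at 34% of their change in bond order. On where the saddle point stands along the path, the blind forecast that the transition state would be central does not hold: this is an early transition state.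

The energies remain. Energies are given in electronic energy at ωB97M-V/def2-TZVP//B3LYP-D3(BJ)/def2-SVP in the gas phase and a barrier is counted from the separated molecules, unless something else is named. Over the whole step the calculation has a reaction energy that comes to -37.9 kcal/mol in electronic energy between the separate, relaxed molecules of the two sides at ωB97M-V/def2-TZVP//B3LYP-D3(BJ)/def2-SVP in the gas phase. Bringing the two partners into their shapes at the saddle point has a price, and the electronic distortion energy of partner A at B3LYP-D3(BJ)/def2-SVP in the gas phase, 27.0 kcal/mol, is larger than that of partner B, 11.0 kcal/mol. The 27.0 kcal/mol of electronic energy to distort partner A, the 11.0 kcal/mol of electronic energy to distort partner B and the electronic interaction energy of -28.9 kcal/mol between them add up to the barrier of 9.1 kcal/mol in electronic energy above the separated molecules at B3LYP-D3(BJ)/def2-SVP in the gas phase. The final value for the climb is a 15.9 kcal/mol barrier in electronic energy above the separated molecules at ωB97M-V/def2-TZVP//B3LYP-D3(BJ)/def2-SVP in the gas phase. The blind forecast of 18.0 kcal/mol for the barrier in electronic energy above the separated molecules at ωB97M-V/def2-TZVP//B3LYP-D3(BJ)/def2-SVP in the gas phase came out 2.1 kcal/mol too high.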